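The question is which barrier each of two ring openings of `C[C@@H]1C(=O)C=C1c1ccc(C#N)cc1` has, the one ending in an E-alkene and the other in a Z-alkene.

Both paths begin with a four-membered ring that holds a ketone carbonyl group, a ring double bond, a methyl-bearing carbon and a cyanophenyl group. With labels, the starting structure is `C[C@@H:7]1[C:9](=O)[CH:5]=[C:6]1c1ccc(C#N)cc1` on the E-alkene path and `C[C@H:7]1[C:9](=O)[CH:5]=[C:6]1c1ccc(C#N)cc1` on the Z-alkene path; the two drawings are mirror images, differing only in the configuration at C7, and either enantiomer can take either path. Reading round the ring, C7 carries the methyl group and a hydrogen, C9 is the carbonyl carbon, C5 carries a hydrogen, and C6 carries the cyanophenyl group.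

The two paths are drawn as `C[C@@H:7]1[C:9](=O)[CH:5]=[C:6]1c1ccc(C#N)cc1>>C/[CH:7]=[C:6](/c1ccc(C#N)cc1)[CH:5]=[C:9]=O` and `C[C@H:7]1[C:9](=O)[CH:5]=[C:6]1c1ccc(C#N)cc1>>C/[CH:7]=[C:6](\c1ccc(C#N)cc1)[CH:5]=[C:9]=O`. In both, C9-C7 breaks, and it is the one bond drawn as breaking. The ring is thereby undone, and the four former ring carbons stand in an open chain running C7, C6, C5, C9. On how the bonds shift in that chain, bond orders are Wiberg bond orders in the IAO basis, at B3LYP-D3(BJ)/def2-SVP. C5-C6 drops to a single bond. C9-C5 rises to a double bond, and C6-C7 rises to a double bond. C9 keeps its oxygen, and the cyano group is drawn alike on both sides.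

The bonds therefore give no fork, and the paths go by the geometry of the alkene at C6-C7. The product is `C/C=C(\C=C=O)c1ccc(C#N)cc1` on the E-alkene path and `C/C=C(/C=C=O)c1ccc(C#N)cc1` on the Z-alkene path.

Three questions are open. How long is the breaking bond at each transition state? How high is each barrier? What separates the two saddle points?

The optimised structure on the way to the E-alkene shows C9-C7 measuring 2.10 Å at the E-alkene transition state. Its rival on the way to the Z-alkene shows C9-C7 measuring 2.09 Å at the Z-alkene transition state.

Now the energies. The level is ωB97M-V/def2-TZVP//B3LYP-D3(BJ)/def2-SVP in the gas phase and the energies are given in electronic energy, unless something else is named; a barrier is counted from the reactant at its lowest located minimum. Setting the two paths side by side, from the E-alkene path to the Z-alkene path the barrier in electronic energy above the reactant at its lowest located minimum at ωB97M-V/def2-TZVP//B3LYP-D3(BJ)/def2-SVP in the gas phase goes down by 3.5 kcal/mol, from 31.2 kcal/mol to 27.7 kcal/mol. The Z-alkene path is favoured over the E-alkene path, of the paths computed.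

What, then, do the saddle points show beside each other? For the breaking bond, C9-C7 at the E-alkene transition state, 2.10 Å, and that bond at the Z-alkene transition state, 2.09 Å, are about the same. And where do they stand along the path? In the calculation, the transition state is central in both paths. How do the two ends of each path compare? For the whole step, the reaction energy in electronic energy between the reactant and the product, each at its lowest located minimum at ωB97M-V/def2-TZVP//B3LYP-D3(BJ)/def2-SVP in the gas phase on the E-alkene path, 0.5 kcal/mol, and that on the Z-alkene path, 0.9 kcal/mol, are about the same.

One question remains: what do the barriers look like at the level used for the geometries? The barrier in electronic energy above the reactant at its lowest located minimum at B3LYP-D3(BJ)/def2-SVP in the gas phase on the E-alkene path, 28.3 kcal/mol, is higher than that on the Z-alkene path, 24.9 kcal/mol.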